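`O=c1o[cH:7][cH:6][cH:4][cH:9]1.CC(=O)/[CH:5]=[CH:1]/N(C)C`

Which bonds have to be made, and which broken, between C1, C5, C7 and C9 in `O=c1o[cH:7][cH:6][cH:4][cH:9]1.CC(=O)/[CH:5]=[CH:1]/N(C)C>>CC(=O)[C@@H:5]1[C@H:7]2OC(=O)[C@H:9]([CH:4]=[CH:6]2)[C@H:1]1N(C)C`? The step drawn here, read from left to right, is a Diels-Alder reaction of a 2-pyrone with an alkene.

Take the molecule with the ring first. Its six-membered ring runs from the carbonyl carbon through the ring oxygen to C7, then on through C6, C4 and C9, and back to the carbonyl carbon. What does each end of that carbon chain carry? C7 bears one hydrogen and is bonded to the ring oxygen; C9 bears one hydrogen and is bonded to the carbonyl carbon. You can draw the ring with double bonds at C6-C7 and C9-C4, and a single bond at C4-C6.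

Now the alkene, whose double bond is C1-C5. C5 bears one hydrogen and an acetyl group; C1 bears one hydrogen and a dimethylamino group.

Which end goes where? C9-C1 forms between the carbon beside the ring carbonyl and the carbon with the nitrogen. C7-C5 forms between the carbon beside the ring oxygen and the carbon with the acetyl group. No drawn bond breaks. What happens to the others? C1-C5 drops to a single bond, C6-C7 drops to a single bond, C9-C4 drops to a single bond, and C4-C6 rises to a double bond.

What is new in the product? A six-membered carbon ring of C1, C5, C7, C6, C4 and C9. Each of C1, C5, C7 and C9 is now a saturated carbon with one hydrogen. C7 and C9 are the bridgeheads, joined by the ring oxygen and carbonyl carbon in one bridge, by C6 and C4 in another, and by C5 and C1 in the third.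

Measured from the separated molecules, the two barriers share one level, B3LYP-D3(BJ)/def2-SVP, which also gave geometries and harmonic frequencies; each gas counts as ideal, 1 atm, 298.15 K; in this class two molecules meet at the saddle point. To the electronic barrier are added the changes in zero-point energy and thermal enthalpy and the entropy term, which is minus the temperature times the change in entropy. This step's barrier is 12.4 kcal/mol in electronic energy and 27.8 kcal/mol in free energy: a correction of +15.4 kcal/mol. +14.8 kcal/mol is the entropy term by itself: where two molecules moved and turned freely, one unit does so at the saddle point, and the rest has become vibration. Over 180 counted steps of the class: a median correction of +15.5 kcal/mol, +14.8 kcal/mol to +16.3 kcal/mol for four in five; this step's correction lies inside that range. With only the electronic barrier of a further step in hand: add 15.5 kcal/mol, keep 0.8 kcal/mol as margin; at least four of five counted steps lay inside. Here: 12.4 kcal/mol plus 15.5 kcal/mol makes 27.9 kcal/mol, against 27.8 kcal/mol computed: 0.1 kcal/mol apart, inside the margin.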